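If the fluorine on the aldehyde's side chain is replaced by a 3-furyl group, what happens to the barrier and to the transition state?

Start with what stays the same. Both reactions use the diene `C=C(C)C(=C)F`, and both join it to an aldehyde by the same bond changes. The fluoro member is drawn as `C[C:3](=[CH2:1])[C:5](F)=[CH2:4].FC[CH:8]=[O:2]>>C[C:3]1=[C:5](F)[CH2:4][C@H:8](CF)[O:2][CH2:1]1`. C4-C8 forms and C1-O2 forms, closing a ring of six atoms. C5-C3 rises to a double bond, while C4-C5, C3-C1 and C8-O2 each drop to a single bond.

One thing differs: the group on the carbon attached to C8. The fluoro member starts from `[O:2]=[CH:8]CF`, and the 3-furyl member starts from `[O:2]=[CH:8]Cc1ccoc1`. The group is attached to the carbon next to C8, a reacting atom, and no bond at that carbon forms or breaks.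

This leaves three questions. What does the change do to the barrier? Does C4-C8, the new bond at C8, respond differently from C1-O2? Where does the step end?

Take the barrier now. The setting, unless another is named: electronic energy, ωB97M-V/def2-TZVP//B3LYP-D3(BJ)/def2-SVP, the gas phase, with a barrier measured from the separated molecules. For this pair, from the fluoro member to the 3-furyl member the barrier in electronic energy above the separated molecules at ωB97M-V/def2-TZVP//B3LYP-D3(BJ)/def2-SVP in the gas phase goes up by 2.0 kcal/mol, from 21.6 kcal/mol to 23.6 kcal/mol.

Next, look at each transition state. Charges are IAO charges and bond orders are Wiberg bond orders in the IAO basis, at B3LYP-D3(BJ)/def2-SVP. Begin with C4-C8, the bond at the atom next to the change, and set C1-O2 beside it: at the transition state of the fluoro member, C4-C8 is further along than C1-O2. How do the two members compare on these two bonds and on the charges at the reacting atoms? The two members are about the same in the share of its change in bond order that C4-C8 has made, the share of its change in bond order that C1-O2 has made, the charge on C4, the charge on C1, the charge on C8 and the charge on O2, all at the transition state. And where does each saddle point stand on its path? The transition state is central in both members.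

At the end of the step, the reaction energy in electronic energy between the separate, relaxed molecules of the two sides at ωB97M-V/def2-TZVP//B3LYP-D3(BJ)/def2-SVP in the gas phase for the 3-furyl member, -29.0 kcal/mol, is higher than that for the fluoro member, -30.3 kcal/mol. Turning to the method that produced the geometries, the barrier in electronic energy above the separated molecules at B3LYP-D3(BJ)/def2-SVP in the gas phase for the fluoro member, 15.2 kcal/mol, is lower than that for the 3-furyl member, 17.0 kcal/mol.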